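The forecaster's first thought fell on this drawing as a whole: `CS[C:7]1=[CH:5][C@@H:3]2[C:8](c3ccccc3)=[CH:9][C@H:4]1[C:2](=O)[O:6]2>>O=[C:2]=[O:6].CS[c:7]1[cH:4][cH:9][c:8](-c2ccccc2)[cH:3][cH:5]1`. As drawn, from left to right, this step is a retro-Diels-Alder loss of carbon dioxide from the bicyclic adduct of a 2-pyrone and an alkyne.

What can be read straight from the drawing? On the left stands a six-membered carbon ring, with C7-C5 and C9-C8 drawn as double bonds. A methylthio group sits on C7 and a phenyl group on C8. C3 and C4 lie opposite each other in that ring, and a two-atom bridge joins them: O6 on C3, and the carbonyl carbon C2 on C4. On the right the bridge has left as carbon dioxide, and the six carbons form a benzene ring that keeps both groups. So two bonds break, C3-O6 and C4-C2.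

What can be inferred from that picture alone? The forecaster reasoned that the step would have a very large driving force. It pictured a new benzene ring and a very stable small molecule as the source of that force. From this it concluded that the transition state should come early. The forecaster thought the methylthio group and the phenyl group would both help delocalize the electrons released as the bridge departs. It expected both groups to lower the barrier somewhat, and it guessed a figure for that barrier. The forecaster expected the lone pairs on O6 and the developing carbonyl character at C2 to assist the cleavage of C3-O6. It expected the alkene at C8, with its phenyl group, to help at C3. It guessed a distance for each breaking bond, and it expected C4-C2 to stand a little longer than C3-O6 at the transition state.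

Each of those guesses needs a number of its own, and a distance is the plainest thing to ask for. How long is the carbon-oxygen bond at each end of the stretch that matters? The calculation starts with a C3-O6 distance of 1.47 Å at the reactant end of the path and arrives at a C3-O6 distance of 1.94 Å at the transition state. The forecast of 2.05 Å for C3-O6 was 0.11 Å too long, which counts as a hit.

The same question goes to the carbon-carbon bond. The optimised reactant has a C4-C2 distance of 1.54 Å at the reactant end of the path, and the saddle point has a C4-C2 distance of 1.69 Å at the transition state. The forecast of 2.25 Å for C4-C2 was 0.56 Å too long. The guess that C4-C2 would stand a little longer than C3-O6 at the transition state does not hold.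

Energies come next, and an energy means nothing until its terms are fixed: unless something else is named, an energy here is a free energy (harmonic, 1 atm) at M06-2X/def2-TZVP on geometries from B3LYP-D3(BJ)/def2-SVP in the gas phase, and a barrier is counted from the minimum at the reactant end of the path. What separates the two ends of the step? The computed balance is a reaction energy in free energy (harmonic, 1 atm) between the minima at the two ends of the path at M06-2X/def2-TZVP//B3LYP-D3(BJ)/def2-SVP in the gas phase that comes to -54.9 kcal/mol. And how high is the climb on the way there? Here the calculation has a barrier of 16.8 kcal/mol in free energy (harmonic, 1 atm) above the minimum at the reactant end of the path at M06-2X/def2-TZVP//B3LYP-D3(BJ)/def2-SVP in the gas phase. The blind forecast of 26.0 kcal/mol for the barrier in free energy (harmonic, 1 atm) above the minimum at the reactant end of the path at M06-2X/def2-TZVP//B3LYP-D3(BJ)/def2-SVP in the gas phase was 9.2 kcal/mol too high.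

That leaves the look of the saddle point, and distances alone cannot settle it. A measure of bonding is needed, and a measure of where the electrons sit: the charges are IAO charges and the bond orders are of Wiberg's kind, in the IAO basis, at B3LYP-D3(BJ)/def2-SVP. Start with the two bonds that break: the bond order of C4-C2 at the transition state, 0.72, is larger than that of C3-O6, 0.45. What has happened meanwhile around the carbon ring? On the C4 side the structure has C4-C9 with a bond order of 1.07 at the transition state and C4-C7 with a bond order of 1.06. On the C3 side it has C8-C3 with a bond order of 1.09 and C3-C5 with a bond order of 1.22. The two ring bonds drawn double stand at C9-C8 with a bond order of 1.69 and C7-C5 with a bond order of 1.59. Inside the departing bridge there is O6-C2 with a bond order of 1.38.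

Do the charges on the bridge atoms add anything? Oxygen O6 starts with -0.33 e on O6 at the reactant end of the path and arrives at -0.41 e on O6 at the transition state. Its partner C3 has 0.07 e on C3 at the reactant end of the path and then 0.05 e on C3 at the transition state. The carbonyl carbon has 0.52 e on C2 at the reactant end of the path and 0.52 e on C2 at the transition state.

How far along are the two breaking bonds, then, each against its own whole change? C4-C2 stands at 21% of its change in bond order. C3-O6 stands at 49% of its change in bond order. On average the two breaking bonds stand at 35% of their change in bond order, with a synchronicity of 0.60 at the transition state. Does the path pass through any halt on its way? The path runs in one stage, and along the path C3-O6 changes before C4-C2. The blind forecast that the transition state would be early holds: this is an early transition state.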